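Put yourself in the forecaster's seat, with nothing in front of you but the two drawings. The forecaster thought at once of a formyl group that would shift from one carbon to its neighbour while a small ring closed beside it.

Let us read the drawings ourselves. The reactant is `N/[C:8](=[CH:7]\O)[CH2:4][CH:6]=O` and the product is `N[C:8]1([CH:6]=O)[CH:7](O)[CH2:4]1`. C8 carries the amino group, C7 carries the hydroxyl group, C4 is the methylene carbon, and C6 is the carbon of the aldehyde. What has to happen? C4-C7 forms, C8-C6 forms, and C4-C6 breaks. C8-C7, drawn double in the reactant, drops to a single bond. The product holds a ring of three carbons, namely C4, C7 and C8, with the aldehyde now on C8.

How did the reasoning go from there? The forecaster reasoned that three bonds would have to reorganise at once through a tight cyclic arrangement, with no leaving group to help. It reasoned that C8 should be a poor partner for the carbonyl carbon, since the amino group would make C8 the wrong end of the double bond for that attack. The hydroxyl group on C7 was thought to help the closure of the ring, but the forecaster expected no help from it for the migration. The forecaster judged that the product should lie above the reactant, since a small ring would be bought at the price of the conjugation of the double bond with its two heteroatoms. A missing driving force and a mismatched polarity should then mean a high barrier. On geometry, the forecaster expected both new bonds to have come some way at the saddle point. It expected the ring-closing bond to be the shorter of the two, since the formyl carbon would still be partly tied to C4. For the position of the transition state the guess was central.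

Now to the optimised saddle point, where the reacting atoms form a ring of four. You can check that it is a proper one: it has a single imaginary frequency of 391i cm-1. Start with the ring closure, where the structure has C4-C7 at 2.06 Å at the transition state. The forecast of 1.95 Å for C4-C7 was 0.11 Å too short, which counts as a hit. And the migrating carbon? For the bond to its new partner you find C8-C6 at 1.66 Å. On this distance, the forecast of 2.05 Å for C8-C6 was 0.39 Å too long. The bond to its old partner is still there, with C4-C6 at 1.53 Å, against C4-C6 at 1.52 Å at the reactant end of the path.

How far has each bond come? A word on definitions before that: the bond orders are of Wiberg's kind, in the IAO basis and the charges are IAO charges, at B3LYP-D3(BJ)/def2-SVP. With that settled, C8-C6 stands at 68% of its change in bond order at the transition state, and C4-C7 stands at 45% of its change in bond order. As for the breaking bond, C4-C6 stands at 8% of its change in bond order. The double bond is affected too, showing a bond order of 1.28 for C8-C7. For the average, the three forming and breaking bonds have made 40% of their change in bond order on average. Where does that place the saddle point on the path? The blind forecast that the transition state would be central holds: this is a central transition state.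

What remains is the energy, and you need the convention: energies are given in electronic energy at ωB97M-V/def2-TZVP//B3LYP-D3(BJ)/def2-SVP in the gas phase, unless something else is named, and a barrier is counted from the minimum at the reactant end of the path. The step as a whole comes with a reaction energy of 13.5 kcal/mol in electronic energy between the minima at the two ends of the path at ωB97M-V/def2-TZVP//B3LYP-D3(BJ)/def2-SVP in the gas phase. How high is the climb? The calculation yields a barrier in electronic energy above the minimum at the reactant end of the path at ωB97M-V/def2-TZVP//B3LYP-D3(BJ)/def2-SVP in the gas phase that comes to 66.6 kcal/mol. Set against this value, the blind forecast of 52.0 kcal/mol for the barrier in electronic energy above the minimum at the reactant end of the path at ωB97M-V/def2-TZVP//B3LYP-D3(BJ)/def2-SVP in the gas phase was 14.6 kcal/mol too low.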